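A: In `C[Si:4](C)(C)[N:9](c1cccc(F)c1)[CH:5]=[O:2]>>C[Si:4](C)(C)[O:2]/[CH:5]=[N:9]/c1cccc(F)c1`, Si4-O2 has to form and Si4-N9 has to break.

B: Is that the whole change between the two drawings?

A: The drawings show two further changes. N9-C5 rises to a double bond, and C5-O2 drops to a single bond. The three methyl groups stay on Si4, the fluorinated aryl ring stays on N9, and C5 keeps its hydrogen.

B: Let me read the ends. On the left, N9 carries Si4, C5 and the ring, and O2 is joined to C5 alone. On the right, O2 carries Si4 and C5, and N9 carries C5 and the ring. Does Si4 then pass from N9 to O2 along the chain through C5?

A: The step drawn here, read from left to right, is a 1,3-shift of a silyl group from nitrogen to oxygen.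

B: Three questions remain open, then. How high is the saddle point of this shift? From which starting point is that height counted? And how far does the number move when the level of theory changes?

A: Let us fix the terms: the level is ωB97M-V/def2-TZVP//B3LYP-D3(BJ)/def2-SVP in the gas phase and the energies are given in electronic energy, unless something else is named; a barrier is counted from the reactant at its lowest located minimum. On that basis, the calculation arrives at a barrier in electronic energy above the reactant at its lowest located minimum at ωB97M-V/def2-TZVP//B3LYP-D3(BJ)/def2-SVP in the gas phase that comes to 18.4 kcal/mol.

B: And if the count starts at the minimum at the reactant end of the path?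

A: That start gives a barrier in electronic energy above the minimum at the reactant end of the path at ωB97M-V/def2-TZVP//B3LYP-D3(BJ)/def2-SVP in the gas phase that comes to 18.5 kcal/mol.

B: Now the second variable. What do other levels give on the same geometries?

A: The barrier in electronic energy above the reactant at its lowest located minimum in the gas phase, always with the saddle point and the minima on both sides as optimised at B3LYP-D3(BJ)/def2-SVP, comes to 20.0 kcal/mol at B3LYP-D3(BJ)/def2-SVP, 19.1 kcal/mol at B3LYP-D3(BJ)/6-31G(d), 18.1 kcal/mol at PBE0-D3(BJ)/def2-TZVP, 20.5 kcal/mol at ωB97X-D/def2-SVP and 18.4 kcal/mol at ωB97M-V/def2-TZVP.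

B: Set those against the level that produced the geometries. What happens when the functional stays and the basis set changes?

A: In that case, going from B3LYP-D3(BJ)/def2-SVP to B3LYP-D3(BJ)/6-31G(d)//B3LYP-D3(BJ)/def2-SVP, in electronic energy in the gas phase, moves the barrier, counted from the reactant at its lowest located minimum, by 0.9 kcal/mol, which counts as about the same.

B: And when the functional and the basis set both change?

A: Here, going from B3LYP-D3(BJ)/def2-SVP to PBE0-D3(BJ)/def2-TZVP//B3LYP-D3(BJ)/def2-SVP, in electronic energy in the gas phase, lowers the barrier, counted from the reactant at its lowest located minimum, by 1.9 kcal/mol.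

B: What about a change of functional alone?

A: For that change, going from B3LYP-D3(BJ)/def2-SVP to ωB97X-D/def2-SVP//B3LYP-D3(BJ)/def2-SVP, in electronic energy in the gas phase, moves the barrier, counted from the reactant at its lowest located minimum, by 0.6 kcal/mol, which counts as about the same.

B: Where does the step lead once the silyl group stands on oxygen?

A: The step ends with a reaction energy of 0.3 kcal/mol in electronic energy between the minima at the two ends of the path at ωB97M-V/def2-TZVP//B3LYP-D3(BJ)/def2-SVP in the gas phase. The same path shows a reaction energy of 2.0 kcal/mol in electronic energy between the minima at the two ends of the path at B3LYP-D3(BJ)/def2-SVP in the gas phase.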